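The forecaster thought at once of a ring falling into two fragments. The reactant is `C[C@@:6]1(O)[CH2:9]O[C:8](=O)[NH:1]1`, a five-membered ring that holds N1, C6, C9, C8 and one oxygen. The products are `[H]/N=C(/C)O` and `O=[C:8]1[CH2:9]O1`, the second a three-membered ring made of C8, C9 and that same oxygen.

Which bonds change between the drawn structures? C6-C9 breaks. N1-C8 breaks. C9-C8 forms. C6-N1 rises to a double bond. The four reacting atoms N1, C6, C9 and C8 make up a ring of four at the saddle point.

What did the forecaster make of the barrier? The forecaster reasoned that the bond between nitrogen and the carbonyl carbon is strong and conjugated with the carbonyl group, so that its cleavage should be costly. It thought that the methylene carbon would have to bridge over to the carbonyl carbon while the carbonyl pi system is disturbed. The forecaster judged the small lactone to be a high-energy fragment. It reasoned that the hydroxyl oxygen, the nitrogen lone pair and the methyl group would help the developing double bond, but that this should compensate only in part. From all this the forecaster expected a very high barrier.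

What did it expect of the transition state? The forecaster argued that a product side so high in energy should place the transition state late, close in look to the fragments. It pictured the carbon-carbon bond of the old ring stretched beyond bonding distance, and it expected the nitrogen-carbon bond to be largely broken as well.

What does the geometry of the saddle point look like? The calculation gives lengths of 1.75 Å for C9-C8 and 2.49 Å for C6-C9 and 1.53 Å for N1-C8 at the transition state. Of the two carbon-carbon contacts, C9-C8 at the transition state, 1.75 Å, is shorter than C6-C9, 2.49 Å.

How much bonding is left in each contact? A word on definitions is due here: the charges are IAO charges and the bond orders are of Wiberg's kind, in the IAO basis, at B3LYP-D3(BJ)/def2-SVP on the data set's geometries. The calculation finds C6-C9 with a bond order of 0.16 at the transition state, N1-C8 with a bond order of 0.77 and C9-C8 with a bond order of 0.51. The bond that stays in the imidic acid fragment appears as C6-N1 with a bond order of 1.32.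

How far has each bond come? On the two breaking bonds: C6-C9 stands at 83% of its change in bond order, and N1-C8 stands at 32% of its change in bond order. For the forming bond, C9-C8 stands at 55% of its change in bond order. Over the set, the three forming and breaking bonds have made 57% of their change in bond order on average, and the calculation assigns a synchronicity of 0.77 at the transition state.

Where does the charge sit on the four reacting atoms? The calculation puts -0.29 e on C9 at the transition state and 0.44 e on C6. On the other pair it puts -0.36 e on N1 and 0.54 e on C8.

How high is the saddle point? On conventions: what follows is electronic energy at B3LYP-D3/TZVP in the gas phase wherever nothing else is named, with each barrier counted from the reactant as the data set optimised it on its own. The energies are the RGD1 data set's own, at B3LYP-D3/TZVP; the set assigned the saddle point to this reaction with a trained classifier and reports no path followed from it at a DFT level; bond orders and charges are ours, at B3LYP-D3(BJ)/def2-SVP on the data set's geometries. The calculation gives a barrier of 92.6 kcal/mol in electronic energy at B3LYP-D3/TZVP in the gas phase (above the reactant as the data set optimised it on its own).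

Where do the two products stand? The calculation gives a reaction energy of 48.8 kcal/mol in electronic energy at B3LYP-D3/TZVP in the gas phase (between the molecules of the two sides, each as the data set optimised it on its own). For the way back it gives a reverse barrier of 43.8 kcal/mol in electronic energy at B3LYP-D3/TZVP in the gas phase (above the separate products, each as the data set optimised it on its own).

What became of each guess? On the height: the blind forecast of 72.0 kcal/mol for the barrier in electronic energy at B3LYP-D3/TZVP in the gas phase (above the reactant as the data set optimised it on its own) came out 20.6 kcal/mol too low. On the carbon-carbon bond of the old ring: the blind forecast of 2.25 Å for C6-C9 at the transition state came out 0.24 Å too short. On the nitrogen-carbon bond: the forecast of 2.05 Å for N1-C8 came out 0.52 Å too long. On the character of the saddle point: the blind forecast that the transition state would be late does not hold: this is a central transition state.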